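Where between reactant and product does the transition state of this step lie? I start from the drawing: `COC(=O)c1ccc([C:7]#[CH:3])cc1.C[BH:1]C>>COC(=O)c1ccc([C:7](=[CH2:3])[B:1](C)C)cc1`. The step drawn here, read from left to right, is a hydroboration of an alkyne by a free monomeric borane, boron and hydrogen adding to one side over four centres. Partner A is `[CH:3]#[C:7]c1ccc(C(=O)OC)cc1`, which bears C3 and C7, and partner B is `C[BH:1]C`, which bears B1 and H1.

I read the atoms. C7 carries the ring, and the ring carries the ester group para to it. C3 is the terminal alkyne carbon and bears its own hydrogen. B1 carries two methyl groups and H1. Two bonds form, C7-B1 and C3-H1. One breaks, B1-H1. C7-C3 is triple on the left and double on the right. So boron goes to the ring-bearing carbon, and the hydrogen goes to the terminal one.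

I go to the saddle point and take the lengths. The optimised structure has 1.81 Å for C7-B1 and 1.75 Å for C3-H1 and 1.26 Å for B1-H1 at the transition state. I need the ends of the path beside these. The breaking bond begins with B1-H1 measuring 1.22 Å at the reactant end of the path. The new bonds end with C7-B1 measuring 1.58 Å at the product end of the path and C3-H1 measuring 1.09 Å.

I want one common scale for all three bonds. Here, by bond order is meant the Wiberg bond order in the IAO basis, by charge the IAO charge, at B3LYP-D3(BJ)/def2-SVP. Which bond has come furthest? I take C7-B1 now. C7-B1 stands at 47% of its change in bond order at the transition state. Next comes the other new bond. C3-H1 stands at 16% of its change in bond order. Then the breaking one. B1-H1 stands at 26% of its change in bond order. At the transition state, C3-H1 is less advanced than C7-B1, and at the transition state, B1-H1 is less advanced than C7-B1.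

So where does this place the saddle point? The three forming and breaking bonds have made 30% of their change in bond order on average at the transition state, and the transition state is early. Is there an intermediate on the way? The path runs in one stage.

Which partner gives electrons? Partner A has given up 0.17 e of charge at the transition state, and partner B has taken up 0.17 e of charge at the transition state.

Now I turn to energies. What follows is free energy (harmonic, 1 atm) at M06-2X/def2-TZVP on geometries from B3LYP-D3(BJ)/def2-SVP in the gas phase, with each barrier counted from the separated molecules, wherever nothing else is named. What does it cost to bend each partner into shape? The electronic distortion energy of partner B at B3LYP-D3(BJ)/def2-SVP in the gas phase, 18.2 kcal/mol, is larger than that of partner A, 6.4 kcal/mol. I put the interaction beside those costs. The 6.4 kcal/mol of electronic energy to distort partner A, the 18.2 kcal/mol of electronic energy to distort partner B and the electronic interaction energy of -22.5 kcal/mol between them add up to the barrier of 2.1 kcal/mol in electronic energy above the separated molecules at B3LYP-D3(BJ)/def2-SVP in the gas phase.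

How high is the barrier? The calculation gives a barrier of 17.6 kcal/mol in free energy (harmonic, 1 atm) above the separated molecules at M06-2X/def2-TZVP//B3LYP-D3(BJ)/def2-SVP in the gas phase. Where does the step end? It closes with a reaction energy that comes to -30.6 kcal/mol in free energy (harmonic, 1 atm) between the separate, relaxed molecules of the two sides at M06-2X/def2-TZVP//B3LYP-D3(BJ)/def2-SVP in the gas phase.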